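`CC/[CH:1]=[N+:9](/C)[O-:8].O=[N+]([O-])[C:4]1=[CH:6]CCC1`

We have two bonds to make, C1-C4 and O8-C6, in the reaction on the board, `CC/[CH:1]=[N+:9](/C)[O-:8].O=[N+]([O-])[C:4]1=[CH:6]CCC1>>CC[C@@H:1]1[N:9](C)[O:8][C@@H:6]2CCC[C@:4]12[N+](=O)[O-]`. C1-N9 drops to a single bond, and C4-C6 drops to a single bond. Nothing is drawn as breaking outright.

Let us read the partners. C1 carries an ethyl group and a hydrogen, and N9 carries a methyl group beside O8. On the other partner, C4 carries the nitro group and C6 carries a hydrogen, and both stand in a carbocycle of five atoms. In the product, C4 is a quaternary centre that still holds the nitro group.

The step drawn here, read from left to right, is a 1,3-dipolar cycloaddition of a nitrone to an alkene. The group on the reacting carbon of the ring sits under the dipole's middle atom, and the ring that holds the reacting double bond points away from that atom. At the saddle point, the reacting atoms C1, C4, C6, O8 and N9 form a ring of five atoms.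

The saddle point and the minima on both sides are optimised at B3LYP-D3(BJ)/def2-SVP in the gas phase, and B3LYP/6-31G(d) and ωB97X-D/def2-SVP are single points on those structures. So we have three questions for the board. How high is the barrier at the level of the geometry? What do the two single points do to it? And what happens to the height when we move the zero?

Our convention for this board: unless something else is named, barriers are counted from the separated molecules and given in electronic energy, in the gas phase, at B3LYP-D3(BJ)/def2-SVP.

We take the shifts before the barriers, one level at a time. On our first single point, set against B3LYP-D3(BJ)/def2-SVP, B3LYP/6-31G(d)//B3LYP-D3(BJ)/def2-SVP raises the barrier, counted from the separated molecules, by 11.0 kcal/mol; both barriers are in electronic energy in the gas phase. On our second single point, set against B3LYP-D3(BJ)/def2-SVP, ωB97X-D/def2-SVP//B3LYP-D3(BJ)/def2-SVP raises the barrier, counted from the separated molecules, by 1.7 kcal/mol; both barriers are in electronic energy in the gas phase.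

Now the barriers themselves. For this step, one set of structures, the saddle point and the minima on both sides as optimised at B3LYP-D3(BJ)/def2-SVP, gives a barrier in electronic energy above the separated molecules in the gas phase of 0.7 kcal/mol at B3LYP-D3(BJ)/def2-SVP, 11.7 kcal/mol at B3LYP/6-31G(d) and 2.4 kcal/mol at ωB97X-D/def2-SVP.

Next we look at the other end of the step, the product with both new bonds in place. How much energy lies between the two sides? The calculation arrives at a -32.6 kcal/mol reaction energy at B3LYP-D3(BJ)/def2-SVP in the gas phase, in electronic energy, between the separate, relaxed molecules of the two sides. Beside it we write a -21.8 kcal/mol reaction energy at B3LYP/6-31G(d)//B3LYP-D3(BJ)/def2-SVP in the gas phase, in electronic energy, between the separate, relaxed molecules of the two sides. The last entry on this line is a -39.7 kcal/mol reaction energy at ωB97X-D/def2-SVP//B3LYP-D3(BJ)/def2-SVP in the gas phase, in electronic energy, between the separate, relaxed molecules of the two sides.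

That leaves the question of the zero. Ahead of the saddle point, the two partners can lie together as a complex, and we ask how high the step stands when we start from there. For that start we find a barrier of 12.7 kcal/mol at B3LYP-D3(BJ)/def2-SVP in the gas phase, in electronic energy, above the complex of the two partners. Counted from the complex of the two partners the barrier in electronic energy at B3LYP-D3(BJ)/def2-SVP in the gas phase is 12.0 kcal/mol higher than counted from the separated molecules. One caution: in a basis of this size each partner borrows the other's basis functions once the two are close, which lowers the complex and the transition state by a few kcal/mol against the separated molecules (basis-set superposition).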